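Study notes, this step. `C1COC([CH2:1][OH:3])O1.C[N:6]=[CH2:4]>>C1COC([CH:1]=[O:3])O1.C[NH:6][CH3:4]` Left side: C1 carries O3, H1 and one further hydrogen, and its remaining bond goes to the ring carbon that sits between two ring oxygens. That ring has five members. The hydroxyl group is O3 with H3 on it. On the partner, C4 is a methylene end, double-bonded to N6, and N6 carries a methyl group. H1 has to move from C1 to C4, and H3 from O3 to N6. So H1-C4 and H3-N6 form, while H1-C1 and O3-H3 break. In the drawn products C1-O3 gains double-bond character and C4-N6 drops to a single bond. The step drawn here, read from left to right, is an uncatalysed transfer of two hydrogens from an alcohol to an imine.

From these structures the forecaster reasoned that N6 would be the most basic site and would draw H3 toward itself. It reasoned that a partly protonated N6 would leave C4 strongly electrophilic and ready to accept H1 from C1. The forecaster expected O3-H3 to change before H1-C4. It argued that no charged intermediate would survive as a minimum, so one saddle point should carry both transfers in one stage. The forecaster judged the overall change to be close to thermoneutral, so the transition state should sit near the middle of the path. It expected the barrier usual for cyclic transfers between neutral partners, and it thought the two ring oxygens would make H1 less willing to leave C1 and would push that barrier up.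

Now the calculation. Energies are given in electronic energy at B3LYP-D3(BJ)/def2-SVP in the gas phase and a barrier is counted from the complex of the two partners, unless something else is named. The bond orders are of Wiberg's kind, in the IAO basis and the charges are IAO charges.

Start with H1 and H3 and the four bonds they sit in. The point at 2% of the stretch of the path in which the bonds change has an electronic energy at B3LYP-D3(BJ)/def2-SVP in the gas phase of 13.1 kcal/mol above the complex of the two partners, with 1.90 Å for H1-C4 (bond order 0.05), 1.61 Å for H3-N6 (0.16), 1.10 Å for H1-C1 (0.88), 0.99 Å for O3-H3 (0.71). Then the same four bonds further up the climb, with H1-C4 and H3-N6 on the forming side and H1-C1 and O3-H3 on the breaking side. The point at 46% of that stretch has an energy of 29.8 kcal/mol, with 1.54 Å for H1-C4 (bond order 0.32), 1.13 Å for H3-N6 (0.63), 1.26 Å for H1-C1 (0.60), 1.41 Å for O3-H3 (0.26). The path goes on beyond the point at 46% of that stretch: the energy there is still 26.2 kcal/mol above the minimum at the product end of the path. The calculation gives a 3.6 kcal/mol reaction energy between the minima at the two ends of the path, in electronic energy at B3LYP-D3(BJ)/def2-SVP in the gas phase.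

How high is the barrier? One figure is a barrier of 37.3 kcal/mol above the complex of the two partners, in electronic energy at ωB97M-V/def2-TZVP//B3LYP-D3(BJ)/def2-SVP in the gas phase. The second figure is a barrier of 29.8 kcal/mol above the complex of the two partners, in electronic energy at B3LYP-D3(BJ)/def2-SVP in the gas phase. The blind forecast of 29.0 kcal/mol for the barrier in electronic energy above the complex of the two partners at B3LYP-D3(BJ)/def2-SVP in the gas phase proved 0.8 kcal/mol too low, which counts as a hit.

Where does the transition state lie? The blind forecast that the transition state would be central holds: the four forming and breaking bonds have made 51% of their change in bond order at the transition state, on average: by that measure (under 40% early, over 60% late) it is central; where it lies on the way, in per cent of the stretch, is another measure. How do the bonds at H3 compare with those at H1 there? O3-H3 is further along than H1-C4 at the transition state, and H3-N6 is further along than H1-C1 at the transition state.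

Do the bonds change together or one after the other? The blind forecast that the path would run in one stage holds: along the path the bonds change in one stage. O3-H3 is half changed at 38% of the stretch of the path in which the bonds change, and H1-C4 is half changed at 54% of that stretch. The blind forecast that O3-H3 would change before H1-C4 along the path has the numbers leaning in its favour: they put O3-H3 ahead, though not by enough on every measure for a firm call.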